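`C[Se@@:8](=[O:4])[C:1](C)(CCc1ccco1)[CH3:9]>>C[Se:8][OH:4].C[C:1](CCc1ccco1)=[CH2:9]`

`CCC(=O)CC[C:1](C)([CH3:9])[Se@@:8](C)=[O:4]>>CCC(=O)CC[C:1](C)=[CH2:9].C[Se:8][OH:4]`

The two reactions shown share their class: either one, taken from left to right as drawn, is a selenoxide syn elimination.

Same in both: one molecule on the left-hand side, two on the right-hand side, and the same named atoms. Left-hand side first: Se8 carries O4, a methyl group and C1, and C1 holds a methyl group, the methyl carbon C9 with its H9, and a two-carbon chain. On the right-hand side, the selenium product is the same molecule for the 2-furyl member and the propanoyl member: Se8 keeps its methyl group and bears O4, with the former H9 on O4. The other product is an alkene. H9-O4 is the new bond. H9-C9 breaks, and C1-Se8 breaks. Se8-O4 drops to a single bond, and C9-C1 rises to a double bond, so C9 is a methylene end and C1 carries the methyl group and the chain. The one changed group stands at the end of that chain: a furan ring, joined through the carbon next to its ring oxygen, in the 2-furyl member, and a propanoyl group, joined through its carbonyl carbon, in the propanoyl member. On the left-hand side, two methylene carbons separate this group from C1, so it stands further off, neither on an atom whose bonds change nor next to one. On the right-hand side it stands in the alkene, with those two methylene carbons between it and C1.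

Lower means more negative or less positive, and a lower member is named only where the two differ by more than 1.0 kcal/mol; for both members the reaction energy is taken between the separate, relaxed molecules of the two sides, right-hand side less left-hand side; at neither level is a structure relaxed again: reactants and products stand as optimised at B3LYP-D3(BJ)/def2-SVP; the four reaction energies are electronic energies, computed for the gas phase.

At B3LYP-D3(BJ)/def2-SVP, 4.3 kcal/mol is computed as the reaction energy of the 2-furyl member, 7.5 kcal/mol as that of the propanoyl member: a difference of 3.2 kcal/mol, and the 2-furyl member lies lower.

The 2-furyl member has a reaction energy of 2.5 kcal/mol at ωB97M-V/def2-TZVP, the propanoyl member one of 5.6 kcal/mol; the 2-furyl member's reaction energy is the lower of the two, by 3.1 kcal/mol.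

The difference, the propanoyl member's reaction energy less the 2-furyl member's, is what a formal exchange would cost or give: the propanoyl member's reaction forwards together with the 2-furyl member's backwards.

The step from B3LYP-D3(BJ)/def2-SVP to ωB97M-V/def2-TZVP changes the reaction energy of the 2-furyl member by -1.8 kcal/mol and that of the propanoyl member by -1.9 kcal/mol; the difference was +3.2 kcal/mol and becomes +3.1 kcal/mol: a change of 0.1 kcal/mol.

In this class, where 75 pairs of 78 reactions are counted, signs aside, the median is 0.6 kcal/mol for a reaction energy's shift and 0.7 kcal/mol for a difference's change, and 1.4 kcal/mol bounds the change in eight pairs out of ten; ranking is possible at B3LYP-D3(BJ)/def2-SVP for 54 pairs: at ωB97M-V/def2-TZVP the ranking comes out the same in 41, opposite in none, too close to call in 13; this pair was itself counted for the class.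

If a further pair from the class is to be judged, carry the difference at B3LYP-D3(BJ)/def2-SVP over unchanged; eight times out of ten the difference at ωB97M-V/def2-TZVP lies within 1.4 kcal/mol of that; in 41 of the 54 ranked pairs the lower member stays the same; in this class one reaction energy alone shifts no more than a difference changes: 0.6 kcal/mol against 0.7 kcal/mol in the median; whether either level is right in itself, these counts do not say.

The rule, applied to this pair, misses by 0.1 kcal/mol, within the 1.4 kcal/mol allowed; the 2-furyl member stays the lower member, at B3LYP-D3(BJ)/def2-SVP and at ωB97M-V/def2-TZVP.

How often such an estimate holds was counted on some computed cases of the class; for further cases it may hold less often.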